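What the forecaster had in hand: the two structures, the bonds that change, the level, the medium and the question. What it lacked: every number of the calculation. The step as drawn: `COC(=O)[C:2]#[N+:5][N-:9]C.FC[C:7]#[CH:8]>>COC(=O)[c:2]1[n:5][n:9](C)[cH:8][c:7]1CF`. As drawn, from left to right, this step is a 1,3-dipolar cycloaddition of a nitrile imine to an alkyne. Partner A is `C[N-:9][N+:5]#[C:2]C(=O)OC`, which bears C2, N5 and N9, and partner B is `[CH:8]#[C:7]CF`, which bears C7 and C8. Reading the labels, C2 carries the ester group, N9 carries a methyl group, C7 carries the fluoromethyl group, and C8 is the terminal alkyne carbon with its hydrogen. N5 sits between C2 and N9. C2-C7 and N9-C8 form, and a ring of five atoms closes, with C2, N5, N9, C8 and C7 as its members.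

The forecaster judged the nitrile imine a reactive partner and the alkyne a decent one. It reasoned that the ester on C2 should help the bonding that develops with the alkyne. The forecaster expected the fluoromethyl group on C7 to do little against the approach. The forecaster concluded with one figure for the barrier above the complex. The forecaster expected N9-C8 to be the more advanced bond, since it pictured N9 as the lone-pair-rich end. C2-C7 was expected to trail because the ester-bearing carbon should be a poorer nucleophile and C7 should feel its fluoromethyl group. The forecaster guessed a shorter N9-C8 and a longer C2-C7 at the saddle point. The forecaster reasoned that both forming bonds should still be long with the alkyne hardly bent, so it concluded that the transition state would be early.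

Now the climb. The setting, unless another is named: electronic energy, ωB97X-D/def2-TZVP//B3LYP-D3(BJ)/def2-SVP, the gas phase, with a barrier measured from the complex of the two partners. In the calculation, on the geometries optimised at B3LYP-D3(BJ)/def2-SVP, the saddle point's and those of the minima on both sides, the barrier in electronic energy above the complex of the two partners in the gas phase comes to 9.2 kcal/mol at B3LYP-D3(BJ)/def2-SVP, 9.9 kcal/mol at B3LYP-D3(BJ)/def2-TZVP, 10.6 kcal/mol at M06-2X/6-31G(d), 10.9 kcal/mol at ωB97M-V/def2-TZVP and 12.1 kcal/mol at ωB97X-D/def2-TZVP. The blind forecast of 12.0 kcal/mol for the barrier in electronic energy above the complex of the two partners at ωB97X-D/def2-TZVP//B3LYP-D3(BJ)/def2-SVP in the gas phase came out 0.1 kcal/mol too low, which counts as a hit. The step as a whole carries a -113.3 kcal/mol reaction energy between the minima at the two ends of the path, in electronic energy at ωB97X-D/def2-TZVP//B3LYP-D3(BJ)/def2-SVP in the gas phase, and the path runs in one stage.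

Next, the saddle point itself, one forming bond at a time. The optimised structure has a C2-C7 distance of 2.38 Å at the transition state. The forecast of 2.35 Å for C2-C7 came out 0.03 Å too short, which counts as a hit. The other forming bond stands at an N9-C8 distance of 2.40 Å. The forecast of 2.20 Å for N9-C8 came out 0.20 Å too short. For reference, the finished ring has a C2-C7 distance of 1.42 Å at the product end of the path and an N9-C8 distance of 1.37 Å.

Before going on to electrons, a note on conventions: bond orders are Wiberg bond orders in the IAO basis and charges are IAO charges, at B3LYP-D3(BJ)/def2-SVP. The saddle point has a C2-C7 bond order of 0.20 at the transition state and an N9-C8 bond order of 0.19. Inside the partners, the same structure carries an N5-N9 bond order of 1.55, a C2-N5 bond order of 1.99 and a C7-C8 bond order of 2.64.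

Charge next, partner by partner. Partner A has given up 0.03 e of charge at the transition state, and partner B has taken up 0.03 e of charge at the transition state. Atom by atom, C2 has -0.07 e on C2 at the reactant end of the path and -0.05 e on C2 at the transition state. N9 has -0.23 e on N9 at the reactant end of the path and -0.16 e on N9 at the transition state. On the alkyne, C7 has -0.04 e on C7 at the reactant end of the path and -0.06 e on C7 at the transition state. Its neighbour C8 has -0.22 e on C8 at the reactant end of the path and -0.20 e on C8 at the transition state.

Orbitals, for the record. For partner A the calculation places the HOMO of partner A at -6.5 eV at B3LYP-D3(BJ)/def2-SVP and the LUMO of partner A at -1.3 eV at B3LYP-D3(BJ)/def2-SVP. For partner B it places the HOMO of partner B at -7.8 eV at B3LYP-D3(BJ)/def2-SVP and the LUMO of partner B at 0.1 eV at B3LYP-D3(BJ)/def2-SVP. The gap from the HOMO of partner A to the LUMO of partner B at B3LYP-D3(BJ)/def2-SVP, 6.7 eV, and the gap from the HOMO of partner B to the LUMO of partner A at B3LYP-D3(BJ)/def2-SVP, 6.5 eV, are about the same.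

Last question: how far have the forming bonds come? C2-C7 stands at 16% of its change in bond order at the transition state, and N9-C8 stands at 15% of its change in bond order. The two forming bonds have made 15% of their change in bond order on average. The blind forecast that the transition state would be early holds: this is an early transition state.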